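Look at the drawing and ask one thing: which groups sit on the reacting atoms? Here is the step, read from the left: `CC(=O)[C:5]#[N+:1][O-:6].COC(=O)[C:7]#[C:2]C(F)(F)F>>COC(=O)[c:7]1[c:5](C(C)=O)[n:1][o:6][c:2]1C(F)(F)F`. The step drawn here, read from left to right, is a 1,3-dipolar cycloaddition of a nitrile oxide to an alkyne.

Start with the left-hand molecule. It holds a chain of three atoms, C5, N1 and O6: C5 is triply bonded to N1, N1 carries the formal positive charge, and O6 carries the formal negative charge. An acetyl group sits on C5, joined through its carbonyl carbon. What is the partner? An alkyne, with C7 triply bonded to C2. A methyl ester group sits on C7, again joined through its carbonyl carbon, and a trifluoromethyl group sits on C2. Neither alkyne carbon carries a hydrogen.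

Which end meets which end? Two bonds form. C5-C7 forms between the carbon bearing the acetyl group and the carbon bearing the ester group. O6-C2 forms between the oxygen and the carbon bearing the trifluoromethyl group. C5-N1 and C7-C2, each triple on the left, stand as ring bonds on the right. What do you get? A five-membered ring that runs C5, N1, O6, C2, C7 and back to C5.

Barriers are heights above the separated molecules; barriers are told in electronic energy, at B3LYP-D3(BJ)/def2-SVP; a solvent model enters by single points alone, on the geometries optimised in the gas phase. This step's barrier is 4.5 kcal/mol in the gas phase and 5.6 kcal/mol in a conductor-like polarizable continuum model of acetonitrile: the change of medium shifts the barrier by +1.1 kcal/mol. Taking the 285 counted steps of the class together, the shifts centre on a median of +2.0 kcal/mol, with eight of ten inside +1.1 kcal/mol to +2.9 kcal/mol; this step is one of the counted; it lies at the lower edge of that span. Should a further step of the class come up, add 2.0 kcal/mol to its barrier in the gas phase to estimate the one in the conductor-like model of acetonitrile, plus or minus 0.9 kcal/mol, the farthest that the span runs from its median; no error of a continuum model is in that margin, only the spread of the shift. Taking this step as the case, 4.5 kcal/mol plus 2.0 kcal/mol is 6.5 kcal/mol; the barrier computed in the conductor-like model of acetonitrile is 5.6 kcal/mol, so that 0.9 kcal/mol lies between the two, inside the margin; with nothing added the gap would be 1.1 kcal/mol.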